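Which bonds have to be made and broken in `C[C@@:1]1(c2ncco2)[CH2:4][C:9](=O)[O:3]1>>C[C:1](c1ncco1)=[O:3].O=[C:9]=[CH2:4]`?

The step drawn here, read from left to right, is a [2+2] cycloreversion of a beta-lactone to a ketene and a carbonyl compound.

Two bonds have to break: C4-C1 and O3-C9. The bonds to be made are two double bonds, C4-C9 and C1-O3, and each of these links a pair of atoms that are already joined by a single bond on the left.

What does the drawn lactone `C[C@@:1]1(c2ncco2)[CH2:4][C:9](=O)[O:3]1` look like around these bonds? It holds a four-membered ring, and the ring runs C1, C4, C9, O3 and back to C1. C9 is the carbonyl carbon of the lactone, and O3 is the ring oxygen of its ester linkage.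

What sits on each ring atom? C1 is the substituted one: beyond its two ring bonds it bears a methyl group and an oxazole ring, attached through the oxazole carbon that lies between the ring nitrogen and the ring oxygen. With four different neighbours, C1 is a stereocentre, and its configuration is defined in the drawing. C4 is a plain methylene carbon with two hydrogens. C9 bears its carbonyl oxygen. O3 bears nothing beyond its two ring bonds.

What stands on the right? Two separate molecules. One is the ketone `C[C:1](=[O:3])c1ncco1`, whose new carbonyl group is C1 double-bonded to O3, with the methyl group and the oxazole ring as its two substituents. The other is the ketene `[CH2:4]=[C:9]=O`, whose new double bond joins the methylene end C4 to C9, and C9 keeps its carbonyl oxygen.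

In this class one molecule passes through the saddle point; level, geometries and harmonic frequencies: B3LYP-D3(BJ)/def2-SVP, gas phase; both barriers count from the reactant at its lowest located minimum. Zero-point energy is what a molecule's vibrations keep at absolute zero; a barrier takes in its change from starting point to saddle point. The barrier goes from 48.7 kcal/mol in electronic energy to 45.6 kcal/mol with zero-point energy: by -3.1 kcal/mol. 166 reactions counted for the class: a median correction of -3.0 kcal/mol, four in five between -3.5 kcal/mol and -2.6 kcal/mol. What to try on a further reaction of the class: take off 3.0 kcal/mol, allow a margin of 0.5 kcal/mol; at least four cases in five stayed inside that. For this reaction the median correction gives 45.7 kcal/mol, the computed barrier 45.6 kcal/mol: a gap of 0.1 kcal/mol, inside the margin.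

How often such an estimate holds was counted on some computed cases of the class; for further cases it may hold less often.

B3LYP-D3(BJ)/def2-SVP puts this step's electronic barrier too low: on the same geometries ωB97M-V/def2-TZVP gives 56.9 kcal/mol.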